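Starting from nothing but the structures, how close can a forecast come to the barrier and the transition state of this exchange of bonds between two small molecules?

Let us begin with what the forecaster could see: the two structures, the bonds that change, the level, the medium and what was asked. What it could not see was any number from the calculation. So start with the drawings, as it did. Partner A is `C[NH:8][CH:7]=O`, which bears C7 and N8, and partner B is `C/[CH:9]=[CH:1]/O`, which bears C1 and C9. The reaction as drawn is `C/[CH:9]=[CH:1]/O.C[NH:8][CH:7]=O>>C[C@H:9]([CH:7]=O)[C@H:1](O)[NH:8]C`. C7 is the formyl carbon of partner A, and it is joined to N8, which carries a methyl group. In partner B, C1 carries the hydroxyl group, C9 carries a methyl group, and a double bond joins the two. In this step C7-C9 forms, N8-C1 forms and N8-C7 breaks, while C1-C9 drops to a single bond. At the transition state the reacting atoms form a ring of four atoms.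

The forecaster reasoned that no charged intermediate was implied and that the whole reorganization would pass through one roughly square transition state. It expected two further costs to add to the barrier. The delocalized nitrogen lone pair should strengthen the amide bond, and the enol should lack the anionic character that would make C9 a potent nucleophile. The hydroxyl on C1 should help by raising the electron density at C9, yet the forecaster judged that this help would stay short of those costs. The forecaster concluded that the barrier would lie in the range of concerted four-center exchanges between neutral molecules.

For the geometry, the forecaster expected C7-C9 to remain stretched at the transition state, since bond formation at a carbonyl carbon should tolerate long distances with moderate overlap. It expected N8-C7 to be stretched but unbroken, since the nitrogen lone pair would have to decouple from the carbonyl before that bond could lengthen much. It pictured the partial bonds at comparable fractions of completion and expected a roughly thermoneutral step, and it concluded that the transition state would stand in the middle of the path.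

Now to the calculation. For the energies, barriers are counted from the complex of the two partners; unless something else is named they are given in electronic energy, in the gas phase, at ωB97M-V/def2-TZVP//B3LYP-D3(BJ)/def2-SVP. A good first question is what the two partners pay to reach their shapes at the transition state and what their interaction returns. The 42.7 kcal/mol of electronic energy to distort partner A, the 17.3 kcal/mol of electronic energy to distort partner B and the electronic interaction energy of -13.6 kcal/mol between them add up to the barrier of 46.4 kcal/mol in electronic energy above the separated molecules at B3LYP-D3(BJ)/def2-SVP in the gas phase. The step itself comes out with a 53.3 kcal/mol barrier in electronic energy above the complex of the two partners at ωB97M-V/def2-TZVP//B3LYP-D3(BJ)/def2-SVP in the gas phase, and the blind forecast of 54.0 kcal/mol for the barrier in electronic energy above the complex of the two partners at ωB97M-V/def2-TZVP//B3LYP-D3(BJ)/def2-SVP in the gas phase was 0.7 kcal/mol too high, which counts as a hit. Between the two ends of the path the calculation has a reaction energy in electronic energy between the minima at the two ends of the path at ωB97M-V/def2-TZVP//B3LYP-D3(BJ)/def2-SVP in the gas phase that comes to 1.6 kcal/mol.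

Next, the geometry. The optimised structure is a saddle point with a single imaginary frequency of 516i cm-1. The path opens with N8-C7 at 1.36 Å at the reactant end of the path. Next comes N8-C7 at 1.57 Å at the transition state, and the forecast of 1.85 Å for N8-C7 was 0.28 Å too long. The carbon-carbon bond that forms ends its course with C7-C9 at 1.52 Å at the product end of the path. The saddle point holds C7-C9 at 1.77 Å at the transition state. The forecast of 2.15 Å for C7-C9 was 0.38 Å too long. The new bond at nitrogen ends its course with N8-C1 at 1.46 Å at the product end of the path. N8-C1 at the transition state, 2.08 Å, is longer than N8-C7, 1.57 Å.

What remains is the look of the transition state, and two definitions come in here. By bond order is meant the Wiberg bond order in the IAO basis, by charge the IAO charge, at B3LYP-D3(BJ)/def2-SVP. On charge, partner A has taken up 0.26 e of charge at the transition state, and partner B has given up 0.26 e of charge at the transition state. For the oxygen-bearing carbon the calculation has C1 with a charge of 0.04 e at the reactant end of the path and then C1 with a charge of 0.22 e at the transition state. The nitrogen has N8 with a charge of -0.32 e at the reactant end of the path and then N8 with a charge of -0.37 e at the transition state.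

Now the bonds themselves. The saddle point carries a bond order of 0.63 for C7-C9, a bond order of 0.34 for N8-C1 and a bond order of 0.79 for N8-C7. Alongside them stands a bond order of 1.18 for C1-C9. C7-C9 stands at 65% of its change in bond order, while N8-C1 stands at 35% of its change in bond order, and N8-C7 stands at 37% of its change in bond order. These fractions of completion are less even than the forecaster had pictured. At the transition state, N8-C1 is less advanced than C7-C9. The three bonds show a synchronicity of 0.79 at the transition state. Along the path the bonds change in one stage. On average the three forming and breaking bonds stand at 45% of their change in bond order at the transition state, and the blind forecast that the transition state would be central holds: the saddle point is central.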